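In the drawing `[H]/N=[CH:2]\[O:6]C/[C:5](C)=[CH:1]\N>>[H]/N=[CH:2]\[CH:1](N)[C:5]1(C)C[O:6]1`, the reactant's C1 carries an amino group and one hydrogen, C5 carries a methyl group and a methylene carbon, and C2 carries one hydrogen and a double bond to an imine nitrogen that bears its own hydrogen. The class of this step gathers steps that start from one molecule, drawn from a public data set and recomputed alike, in each of which, as here, a carbon-carbon bond forms, a carbon-oxygen bond forms, a carbon-oxygen bond breaks and a carbon-carbon double bond becomes a single bond. Of a structure only the changing bonds, and which of them have an atom in common, decide on membership; 10 non-hydrogen atoms is the largest member's size. The reactant is an open chain. C5 and C1 are the two ends of its carbon-carbon double bond, and O6 stands between C2 and the methylene carbon on C5. C2-C1 forms, joining the imine carbon to the carbon with the amino group. C5-O6 forms as well. C2-O6 breaks, and C5-C1 drops to a single bond. At the saddle point C1, C2, O6 and C5 are the reacting atoms, and they form a ring of four atoms. The product holds a new three-membered ring, an epoxide made of C5, O6 and the methylene carbon. C5 now bears the methyl group and C1 besides its two ring partners. C1 now bears the amino group, a hydrogen, C5 and C2. C2 now bears its hydrogen, the imine nitrogen and C1, and O6 bears its two ring bonds. Gas phase, electronic energies, barriers from the minimum at the reactant end of the path; the geometries come from B3LYP-D3(BJ)/def2-SVP. This step's barrier is 82.1 kcal/mol at B3LYP-D3(BJ)/def2-SVP and 82.7 kcal/mol at ωB97M-V/def2-TZVP: it moves by +0.6 kcal/mol. Among the 125 steps of its class computed alike the median move is +0.1 kcal/mol; between -1.9 kcal/mol and +3.1 kcal/mol lie eight of ten: this step lies inside that span. The class's median move is small, +0.1 kcal/mol, so it is the allowance that counts; what carries over to a next step computed alike is the barrier at B3LYP-D3(BJ)/def2-SVP plus the class's median, with an allowance of 3.0 kcal/mol, as an estimate of the barrier at ωB97M-V/def2-TZVP: eight of ten or more of the counted steps lay inside. If nothing is added, this step's barrier at B3LYP-D3(BJ)/def2-SVP is 0.6 kcal/mol off the one at ωB97M-V/def2-TZVP; the sum with the median, 82.2 kcal/mol, is 0.5 kcal/mol off, within the allowance. This step is one of the 125 steps counted.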